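`CC[C@:5]1(c2ccccn2)[CH2:3][C:7](=O)[O:4]1`

C3-C5 and O4-C7 have to break, and C3-C7 and C5-O4 each rises to a double bond: `CC[C@:5]1(c2ccccn2)[CH2:3][C:7](=O)[O:4]1>>CC[C:5](c1ccccn1)=[O:4].O=[C:7]=[CH2:3]`. As drawn, from left to right, this step is a [2+2] cycloreversion of a beta-lactone to a ketene and a carbonyl compound. The reactant `CC[C@:5]1(c2ccccn2)[CH2:3][C:7](=O)[O:4]1` holds a four-membered ring of C5, C3, C7 and O4, with O4 joined back to C5. C5 is the fully substituted ring carbon and the one stereocentre of the molecule: beyond its ring neighbours C3 and O4, it carries an ethyl group and a pyridine ring, attached through the ring carbon next to the pyridine nitrogen. C3 is a methylene carbon, with two hydrogens, between C5 and C7. C7 is the carbonyl carbon of the lactone: it carries a doubly bonded oxygen outside the ring and has C3 and O4 as its singly bonded neighbours. O4 is the ring oxygen between C7 and C5. The two bonds that break lie on opposite sides of the ring, and the two ring bonds that remain, C3-C7 and C5-O4, each end up in a different product. The ethyl group and the pyridine ring stay as drawn, and each remains attached to C5. The ketone `CC[C:5](=[O:4])c1ccccn1` has a new double bond from C5 to O4, and C5 now bears three neighbours: O4, the ethyl group and the pyridine ring. The ketene `[CH2:3]=[C:7]=O` has a new double bond from C7 to C3, so that C7 carries two double bonds, one to C3 and one to its oxygen, and C3 is a terminal methylene carbon.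
Gas phase, electronic energies, barriers from the reactant at its lowest located minimum; the geometries come from B3LYP-D3(BJ)/def2-SVP. This step's barrier reads 54.1 kcal/mol at M06-2X/def2-TZVP and 55.6 kcal/mol at ωB97M-V/def2-TZVP, a move by +1.5 kcal/mol. Of its class 164 steps are computed alike: for them that move has a median of +0.7 kcal/mol, and eight of ten lie between +0.1 kcal/mol and +1.6 kcal/mol: this step lies inside that span. A next step of this class computed alike: its barrier at M06-2X/def2-TZVP plus the class's median, give or take 0.9 kcal/mol, is what to expect at ωB97M-V/def2-TZVP: it held in eight of ten or more of these steps. For this step the sum is 54.8 kcal/mol and the barrier at ωB97M-V/def2-TZVP 55.6 kcal/mol: 0.8 kcal/mol apart, within the allowance; with nothing added the two barriers lie 1.5 kcal/mol apart; this step is itself among the 164 steps counted.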